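`[RhH2+:5]<-1<-2(<-[CH:1](C[NH:3][C@H](C)Cn3c4ccccc4nc3S)=[CH2:6]2)(<-[OH:8]C)<-[P:2](CC[P:7]1(C)C)(C)C`

Next to Rh5 sit hydrides, among them H5, and the side-on alkene C1-C6, and C1 carries a methylene leading to the amine N3, whose other carbon bears a methyl and a second methylene running to the ring nitrogen of a benzimidazole with a thiol on it: `[RhH2+:5]<-1<-2(<-[CH:1](C[NH:3][C@H](C)Cn3c4ccccc4nc3S)=[CH2:6]2)(<-[OH:8]C)<-[P:2](CC[P:7]1(C)C)(C)C>>[RhH+:5]<-1(<-[OH:8]C)(<-[P:7](C)(C)CC[P:2]1(C)C)[C@@H:1]([CH3:6])C[NH:3][C@H](C)Cn1c(nc2c1cccc2)S`

What happens here is a hydride shift from a cationic rhodium dihydride to the end carbon of a bound alkene. The ligands of Rh5 at the start include bis(dimethylphosphino)ethane and methanol. Both energies and geometries stem from OrbMol v2, which is a neural network potential. The whole is a cation with one charge, taken without a counterion. This is one step of the cycle, from a complex treated as formed. One arrangement of the ligands was computed. The alkene starts lined up with the bond from Rh5 to H5, so no turn is in the barrier.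

The forecaster saw the kind of step, the drawing and a short note on the start, and no number. It read the metal as an electron-poor cationic rhodium centre, gripped by a strongly donating chelate and carrying a weakly held methanol. It judged the alkene loosely held and already slipping, and it took H5 to be weakened if it sat opposite a phosphorus, leaving an easy migration with little reorganisation. Keeping the branched C1 on the metal beside the phosphine methyl groups, as a secondary alkyl, seemed likely to nudge the barrier upward, while the remote side chain might add a little conformational strain. An agostic contact from the new methyl seemed likely to help the end form. It therefore called for a low barrier and an early to middling saddle point, with H5 still firmly on the metal.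

Now the calculation. After the step, C6 is a methyl and C1 stays on Rh5. C6-H5 forms while Rh5-H5 and Rh5-C6 turn into an agostic contact. At the end H5 and C6 are held by Rh5 in an agostic contact that is not drawn.

Follow the moving hydrogen first. Rh5-H5 is 1.58 Å before the step, 1.62 Å at the saddle and 1.86 Å after the step. For Rh5-H5 at the saddle point the forecast was 1.70 Å, 0.08 Å too long. C6-H5 is 1.18 Å after the step. No length is given for C6-H5 at the transition state, where the method is less sure.

Next come the carbons. Rh5-C6 goes from 2.25 Å before the step to 2.22 Å at the saddle point and to 2.33 Å after the step. At the saddle point Rh5-C1 is 2.16 Å, after the step 2.07 Å. C1-C6 measures 1.42 Å in the transition state, against 1.37 Å before the step and 1.50 Å after the step. At the saddle point the angle C1-Rh5-H5 comes to about 85°; it is about 105° before the step and 69° after the step.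

The chelate follows. Rh5-P7 is 2.37 Å before the step, 2.31 Å at the transition state and 2.22 Å after the step. Rh5-P2 is 2.26 Å before the step, 2.31 Å at the saddle point and 2.36 Å after the step.

Last come the methanol and the amine on the chain. H8···N3 comes to 1.7 Å in the transition structure, against 1.8 Å before the step and 1.7 Å after the step.

OrbMol v2 approximates ωB97M-V/def2-TZVPD, and a small network trained at that level on like steps corrected the electronic energies. The electronic energies include no zero-point energy, and a hydrogen moves in this step. Barriers start from the first minimum, as gas-phase electronic energy. The computation returns a barrier that comes to 5.1 kcal/mol. The barrier belongs to one starting conformer. The forecast of 7.0 kcal/mol for the barrier proved 1.9 kcal/mol too high. End minus start is -0.6 kcal/mol, too little to call one the lower.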